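`CC(=O)[C:5]1=[CH:7][C:3](=O)[C@@H:1]1[Si](C)(C)C`

Trust nothing yet but the drawing. The reactant on the left is built around a four-membered ring. C1 carries the trimethylsilyl group and one hydrogen. C3, bonded to C1, carries the ring's carbonyl oxygen. C5, the other ring neighbour of C1, carries the acetyl group. C7 stands between C5 and C3 and carries one hydrogen, and C7 and C5 share the ring's double bond. The drawn step is `CC(=O)[C:5]1=[CH:7][C:3](=O)[C@@H:1]1[Si](C)(C)C>>CC(=O)/[C:5]([CH:7]=[C:3]=O)=[CH:1]\[Si](C)(C)C`. The step drawn here, read from left to right, is an electrocyclic ring opening of a cyclobutenone to a vinylketene.

Across the arrow, C3-C1 breaks, C5-C1 rises to a double bond, C7-C5 drops to a single bond and C3-C7 rises to a double bond. On the right the ring is gone. C3 keeps its oxygen, C5 keeps its acetyl group and C1 keeps its trimethylsilyl group.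

What should a reader of these structures suspect? From them one would expect one transition state and no intermediate along the way. The forecaster reasoned that the electrons would move in a single concerted cycle. The forecaster argued that losing the ring bond would carry a cost, and that the silicon group would lower it by accepting density from the breaking bond. The transition state should sit near the middle of the path. The forecaster pictured C3-C1 stretched there and the new double bonds partly formed.

Now to the calculation. Unless something else is named, an energy here is an electronic energy at B3LYP-D3(BJ)/def2-SVP in the gas phase, and a barrier is counted from the minimum at the reactant end of the path. Charges are IAO charges and bond orders are Wiberg bond orders in the IAO basis.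

How long is C3-C1 on the climb? 23% into the stretch of the path in which the bonds change, the electronic energy at B3LYP-D3(BJ)/def2-SVP in the gas phase stands at 15.7 kcal/mol above the minimum at the reactant end of the path; C3-C1 is 1.82 Å long (bond order 0.78).

Where does the transition state lie? The transition state comes at 54% of the stretch of the path in which the bonds change. The blind forecast that the transition state would be central holds: judged by how far the bond changes have come, the transition state is central.

How high is that transition state? The calculation finds a 24.8 kcal/mol barrier in electronic energy above the minimum at the reactant end of the path at B3LYP-D3(BJ)/def2-SVP in the gas phase. A second reckoning gives a 28.2 kcal/mol barrier in electronic energy above the minimum at the reactant end of the path at ωB97M-V/def2-TZVP//B3LYP-D3(BJ)/def2-SVP in the gas phase. Concerning the height, the blind forecast of 26.0 kcal/mol for the barrier in electronic energy above the minimum at the reactant end of the path at B3LYP-D3(BJ)/def2-SVP in the gas phase was 1.2 kcal/mol too high, which counts as a hit.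

And what is left of C3-C1 beyond the saddle? 75% into the stretch of the path in which the bonds change, the electronic energy at B3LYP-D3(BJ)/def2-SVP in the gas phase stands at 20.6 kcal/mol above the minimum at the reactant end of the path; C3-C1 is 2.28 Å long (bond order 0.22). The point at 75% of that stretch is not the path's end: its energy stands 22.6 kcal/mol above the minimum at the product end of the path. The calculation gives a -2.0 kcal/mol reaction energy in electronic energy between the minima at the two ends of the path at B3LYP-D3(BJ)/def2-SVP in the gas phase.

How many stages does the path have? The blind forecast that the path would run in one stage holds: the path runs in one stage.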